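How high is the barrier of this step, and which of its numbers should I quote?

Start with the drawing: `C1COC(/[CH:4]=[CH:1]\[CH2:6][O:9][C:8]#[N:5])O1>>C1COC([C@@H:4]([N:5]=[C:8]=[O:9])[CH:1]=[CH2:6])O1`. On the left, O9 sits on the methylene carbon C6 and carries the cyano group, made of C8 and N5. C6 is joined to C1, and C1 is double-bonded to C4. C4 carries the ring substituent. That ring is five-membered and holds two oxygens. On the right, N5 sits on C4 and the chain ends in a vinyl group. So N5-C4 forms and O9-C6 breaks. Meanwhile C6-C1 rises to a double bond, C1-C4 drops to a single bond, N5-C8 drops from a triple to a double bond, and C8-O9 rises to a double bond. At the transition state the reacting atoms form a ring of six atoms.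

As drawn, from left to right, this step is a [3,3]-sigmatropic rearrangement of an allylic cyanate or thiocyanate to an isocyanate or isothiocyanate.

What would one look for from the structures alone? The forecaster reasoned that nothing here was charged and that each broken bond was paid for by a new one. It thought the O9-C6 bond was polarized and comparatively weak. The forecaster argued that the linear isocyanate would be strongly stabilized. It inferred that both points would ease the barrier. The forecaster judged the conversion of cyanate to isocyanate to be strongly downhill. It expected the move of the alkene to a terminal position to cost some energy in return. The forecaster concluded that the step would be clearly exothermic.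

Now to the quantities themselves. Energies are given in electronic energy at ωB97M-V/def2-TZVP//B3LYP-D3(BJ)/def2-SVP in the gas phase and a barrier is counted from the reactant at its lowest located minimum, unless something else is named. For the bare climb, the calculation finds a barrier of 20.8 kcal/mol in electronic energy above the reactant at its lowest located minimum at ωB97M-V/def2-TZVP//B3LYP-D3(BJ)/def2-SVP in the gas phase. The blind forecast of 21.0 kcal/mol for the barrier in electronic energy above the reactant at its lowest located minimum at ωB97M-V/def2-TZVP//B3LYP-D3(BJ)/def2-SVP in the gas phase was 0.2 kcal/mol too high, which counts as a hit.

Each kind of energy then has its own value for this same saddle point. Next on the ladder comes a barrier of 19.2 kcal/mol in electronic energy with zero-point energy above the reactant at its lowest located minimum at ωB97M-V/def2-TZVP//B3LYP-D3(BJ)/def2-SVP in the gas phase. Then we reach a barrier of 19.0 kcal/mol in enthalpy above the reactant at its lowest located minimum at ωB97M-V/def2-TZVP//B3LYP-D3(BJ)/def2-SVP in the gas phase. Harmonic vibrations give a barrier of 19.6 kcal/mol in free energy (harmonic, 1 atm) above the reactant at its lowest located minimum at ωB97M-V/def2-TZVP//B3LYP-D3(BJ)/def2-SVP in the gas phase. A change of standard state gives a barrier of 19.6 kcal/mol in free energy (harmonic, 1 M) above the reactant at its lowest located minimum at ωB97M-V/def2-TZVP//B3LYP-D3(BJ)/def2-SVP in the gas phase.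

The treatment of low modes after Grimme gives each vibration an entropy between that of a harmonic oscillator and that of a free rotor, closer to the rotor the softer the vibration, while zero-point energy and enthalpy stay harmonic. With that treatment we have a barrier of 19.5 kcal/mol in free energy (low modes after Grimme, 1 atm) above the reactant at its lowest located minimum at ωB97M-V/def2-TZVP//B3LYP-D3(BJ)/def2-SVP in the gas phase. The other standard state brings a barrier of 19.5 kcal/mol in free energy (low modes after Grimme, 1 M) above the reactant at its lowest located minimum at ωB97M-V/def2-TZVP//B3LYP-D3(BJ)/def2-SVP in the gas phase.

From where is the count taken? Up to here every barrier has started from the reactant at its lowest located minimum. The reactant end of the path is a starting point of its own. Counted from there, the saddle point stands at a barrier of 20.8 kcal/mol in electronic energy above the minimum at the reactant end of the path at ωB97M-V/def2-TZVP//B3LYP-D3(BJ)/def2-SVP in the gas phase.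

Where does the step lead? The calculation gives a reaction energy of -28.4 kcal/mol in electronic energy between the reactant and the product, each at its lowest located minimum at ωB97M-V/def2-TZVP//B3LYP-D3(BJ)/def2-SVP in the gas phase. The blind forecast of -18.0 kcal/mol for the reaction energy in electronic energy between the reactant and the product, each at its lowest located minimum at ωB97M-V/def2-TZVP//B3LYP-D3(BJ)/def2-SVP in the gas phase was 10.4 kcal/mol too high. The path itself has a reaction energy of -27.0 kcal/mol in electronic energy between the minima at the two ends of the path at ωB97M-V/def2-TZVP//B3LYP-D3(BJ)/def2-SVP in the gas phase. The same path shows a reaction energy of -29.2 kcal/mol in electronic energy between the minima at the two ends of the path at B3LYP-D3(BJ)/def2-SVP in the gas phase.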